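Start with the drawn structures: `c1(c(S(=O)(=O)Nc2cc(C3(CC3)C#N)c[c:1]c2OC[CH:6]=[CH2:9])cc(Br)cc1)O>>c1(S(=O)(Nc2cc(C3(C#N)CC3)c[c:1]3c2OC[C@H:6]3[CH2:9])=O)cc(Br)ccc1O`.

On the left, C1 is a ring carbon that carries no hydrogen and bears the radical. Its neighbour in the ring carries the ether oxygen. That oxygen is joined to a methylene group, and this methylene group bears C6, which is double-bonded to the terminal methylene carbon C9. The next ring carbon beyond the oxygen-bearing one carries the sulfonamide nitrogen. A cyclopropane ring bearing the cyano group sits on the ring as well.

Which bonds change? C6-C1 forms, and C9-C6 becomes single. No bond breaks as drawn, and on the right C9 is a methylene radical attached to C6. The drawing shows a five-membered ring closure by an aryl radical onto an allyl group.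

How far apart are the two carbons at the transition state? In the calculation, the optimised structures have C6-C1 of length 2.32 Å in the transition structure, beside a C6-C1 distance of 1.52 Å at the path's product end.

What does the other bond look like in each picture? The computed structures have C9-C6 at 1.32 Å at the path's reactant end, C9-C6 at 1.34 Å at the saddle and C9-C6 at 1.48 Å at the path's end.

Now the energies. Behind both energies and geometries stands the neural network potential OrbMol v2. For everything below, barriers start from the reactant-side minimum, as gas-phase electronic energy.

How high is the barrier to the ring closure? The calculation gives a barrier of 2.2 kcal/mol. A single initial conformer stands behind the barrier.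

And where does the step finish? For the whole step, the computed value is a reaction energy of -34.8 kcal/mol, between the two end minima. The potential imitates ωB97M-V in def2-TZVPD.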